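Next to the reacting atoms in `C[CH:9]=[N+:7]=[N-:3].CC(=O)C1=CC(=O)[CH:6]=[CH:1]C1=O>>CC(=O)C1=CC(=O)[C@@H:6]2[C@@H:9](C)[N:7]=[N:3][C@@H:1]2C1=O` sit a methyl group on one side and two ring carbonyl groups on the other. The step drawn here, read from left to right, is a 1,3-dipolar cycloaddition of a diazo compound to an alkene. The diazo compound is diazoethane, `C[CH:9]=[N+:7]=[N-:3]`: C9 carries the methyl group and one hydrogen and is doubly bonded to N7, which bears a formal positive charge, and N7 is doubly bonded to the terminal N3, which bears a formal negative charge. The alkene partner is an acetyl-substituted para-benzoquinone, `CC(=O)C1=CC(=O)[CH:6]=[CH:1]C1=O`, a six-membered ring with two ketone carbonyl groups. Its reacting double bond is C6-C1, and each of these two carbons bears one hydrogen. C6 is bonded to the ring carbonyl carbon whose other neighbour is the alkene carbon with one hydrogen. C1 is bonded to the ring carbonyl carbon whose other neighbour is the alkene carbon with the acetyl group. That second ring double bond is drawn unchanged on both sides of the arrow. Two bonds form: C9-C6 joins the diazo carbon to the ring, and N3-C1 joins the terminal nitrogen to the ring. In the same step C9-N7 drops to a single bond, and C6-C1 drops to a single bond. N7-N3 is drawn as a double bond on both sides of the arrow. The product, `CC(=O)C1=CC(=O)[C@@H:6]2[C@@H:9](C)[N:7]=[N:3][C@@H:1]2C1=O`, has a new ring of C6, C9, N7, N3 and C1, fused at C6-C1 to the six-membered ring, and it carries no formal charges; C9 bears the methyl group and one hydrogen, C6 and C1 one hydrogen each, and all three are drawn as stereocentres.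

Electronic energies in the gas phase, barriers from the complex of the two partners; both levels on geometries from B3LYP-D3(BJ)/def2-SVP. Counted from the separated molecules this step's barrier at B3LYP-D3(BJ)/def2-SVP is 0.9 kcal/mol: the two first bind to a complex 12.7 kcal/mol below them, and it is from that complex that the climb to the saddle point starts; so the barriers here count from it. The depth of the complex is no sharp number here: in a double-zeta basis close partners borrow each other's basis functions, and that lowers both the complex and the transition state by a few kcal/mol against the separated molecules. 13.6 kcal/mol at B3LYP-D3(BJ)/def2-SVP, 13.5 kcal/mol at B3LYP-D3(BJ)/def2-TZVP: this step's barrier moves by -0.1 kcal/mol between the two. The 674 steps of its class computed alike show +1.0 kcal/mol in the median for that change, eight of ten between +0.4 kcal/mol and +1.7 kcal/mol: this step lies under the lower end of that span. Add the class's median to a barrier at B3LYP-D3(BJ)/def2-SVP: in eight of ten or more of these steps the sum lay within 0.7 kcal/mol of the barrier at B3LYP-D3(BJ)/def2-TZVP; on a next step of the class allow for as much. This step's own sum, 14.6 kcal/mol, misses its barrier at B3LYP-D3(BJ)/def2-TZVP by 1.1 kcal/mol: more than the allowance; without the median added the miss is 0.1 kcal/mol; this step is one of the 674 steps counted.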